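The 1,3-dioxolan-2-yl member: `C/[C:9](C1OCCO1)=[S+:8]\[O-:1].FC(F)[C:3]#[CH:7]>>C[C@@:9]1(C2OCCO2)[S:8][O:1][C:3](C(F)F)=[CH:7]1`. The propyl member: `CCC/[C:9](C)=[S+:8]/[O-:1].FC(F)[C:3]#[CH:7]>>CCC[C@@:9]1(C)[S:8][O:1][C:3](C(F)F)=[CH:7]1`.

Each of the two reactions drawn here, read from left to right, is a 1,3-dipolar cycloaddition of a sulfine (a thiocarbonyl oxide) to an alkyne.

Same in both: the alkyne `[CH:7]#[C:3]C(F)F`, terminal, with a hydrogen on C7 and a difluoromethyl group on C3. Same too: the reacting part of the sulfine, where C9 is double-bonded to S8, S8 carries the positive formal charge, and O1, bonded to S8, carries the negative one. C9 also bears a methyl group in both. Two bonds form in both reactions: C9-C7 and O1-C3. No bond breaks as drawn. C9-S8 drops to a single bond, and C7-C3 drops to a double bond.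

The one changed group is the other substituent on C9. In the 1,3-dioxolan-2-yl member it is a saturated five-membered ring with two oxygens, joined to C9 through the ring carbon between those oxygens. In the propyl member it is an unbranched chain of three carbons. Either way it sits directly on C9, an atom that gains a bond.

Each product is a neutral five-membered ring running C9, S8, O1, C3, C7, with its double bond between C3 and C7. C9 is now a stereocentre, drawn with a defined configuration, bearing the methyl group, the changed group, S8 and C7.

All barriers here are electronic energies from one level, B3LYP-D3(BJ)/def2-SVP; either member's barrier starts from the separated molecules; no structure is optimised anew in the solvent model: the geometries are the gas-phase ones; at 1.0 kcal/mol or less a gap counts as too close to call.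

In the gas phase the barrier is 10.0 kcal/mol for the 1,3-dioxolan-2-yl member and 12.2 kcal/mol for the propyl member; the 1,3-dioxolan-2-yl member's is the lower by 2.2 kcal/mol.

The 1,3-dioxolan-2-yl member comes to a barrier of 12.0 kcal/mol in a conductor-like polarizable continuum model of toluene, the propyl member to one of 13.7 kcal/mol: the 1,3-dioxolan-2-yl member has the lower one, by 1.7 kcal/mol.

The change from the gas phase to the conductor-like model of toluene moves the 1,3-dioxolan-2-yl member's barrier by +2.0 kcal/mol and the propyl member's by +1.5 kcal/mol: the gap (the propyl member's barrier less the 1,3-dioxolan-2-yl member's) goes from +2.2 kcal/mol to +1.7 kcal/mol and so moves by 0.5 kcal/mol.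

For the 562 pairs counted in this class, which 457 reactions make up, barriers move by 1.6 kcal/mol in the median, gaps by 0.2 kcal/mol, each taken without its sign; in eight of ten pairs the gap moves by 0.5 kcal/mol at most; counted over the 276 pairs whose gap is called in the gas phase: the same order in the conductor-like model of toluene in 243, the other order in none, too close to call in 33; the count holds this pair too.

If a further pair of this class is in question, take the gap in the gas phase as the estimate of the gap in the conductor-like model of toluene, usually to within 0.5 kcal/mol; against a gap's 0.2 kcal/mol, a barrier's own median move is 1.6 kcal/mol: twice as much or more; none of these numbers says how accurate the continuum model is.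

The gap of this pair moves by 0.5 kcal/mol, which lies within the 0.5 kcal/mol of eight in ten; and the order stands: the lower barrier is the 1,3-dioxolan-2-yl member's in the gas phase and in the conductor-like model of toluene.

How often such an estimate holds was counted on some computed cases of the class; for further cases it may hold less often.

A basis as small as def2-SVP describes oxidised sulfur poorly. With the geometries unchanged, a better level, ωB97M-V/def2-TZVP, gives gas-phase barriers of 20.2 kcal/mol for the 1,3-dioxolan-2-yl member and 21.5 kcal/mol for the propyl member.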